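Notes for later. Reactant end of the path: two separate molecules, every bond still as drawn on the left. One is the alkyne `[CH:4]#[C:3]C(C)(C)Cl`. Its triple bond joins C3 and C4; C4 is the terminal carbon and carries one hydrogen, while C3 carries the carbon that bears the chlorine and two methyl groups. The other is the sulfenic acid `C[S:5][OH:2]`: S5 has a methyl group and a single bond to O2, and O2 holds H2. The whole step, with labels on the reacting atoms, is `CC(C)(Cl)[C:3]#[CH:4].C[S:5][OH:2]>>CC(C)(Cl)[C:3](=[CH2:4])[S@@:5](C)=[O:2]`.

Now read the drawing. H2 sits on O2 on the left and on C4 on the right, so O2-H2 breaks and C4-H2 forms. S5 is bonded to C3 on the right, so C3-S5 forms as well. That makes two bonds formed and one broken, all in the same step. C4-C3 is drawn triple on the left and double on the right, and S5-O2 is drawn single on the left and double on the right. On the right, C4 is a methylene end with the former H2 and its original hydrogen, and S5 holds its methyl group, C3 and O2, with the oxygen now free of hydrogen. The carbon bearing the chlorine keeps all its drawn substituents. The step drawn here, read from left to right, is a syn addition of a sulfenic acid to an alkyne over five centres, giving the vinyl sulfoxide.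

Conventions for these notes: the bond orders are of Wiberg's kind, in the IAO basis. Also, energies are given in electronic energy at B3LYP-D3(BJ)/def2-SVP in the gas phase and a barrier is counted from the complex of the two partners, unless something else is named.

Along the path, watch H2 between O2 and C4, and watch S5 and C3. 25% into the stretch of the path in which the bonds change, the electronic energy at B3LYP-D3(BJ)/def2-SVP in the gas phase stands at 10.7 kcal/mol above the complex of the two partners; C4-H2 is 1.78 Å long (bond order 0.11), C3-S5 is 2.70 Å long (0.11), O2-H2 is 1.00 Å long (0.75). Where does the transition state lie? The transition state lies at 54% of the stretch of the path in which the bonds change. Judged by how far the bond changes have come, the transition state is early. How high does the transition state stand? The calculation gives a barrier of 15.9 kcal/mol at B3LYP-D3(BJ)/def2-SVP in the gas phase, in electronic energy, above the complex of the two partners. Right beside it goes a barrier of 19.1 kcal/mol at ωB97M-V/def2-TZVP//B3LYP-D3(BJ)/def2-SVP in the gas phase, in electronic energy, above the complex of the two partners.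

Next look at the same three labelled bonds, C4-H2, C3-S5 and O2-H2. 73% into the stretch of the path in which the bonds change, the electronic energy at B3LYP-D3(BJ)/def2-SVP in the gas phase stands at 4.3 kcal/mol above the complex of the two partners; C4-H2 is 1.12 Å long (bond order 0.80), C3-S5 is 2.30 Å long (0.59), O2-H2 is 1.66 Å long (0.12). At 73% of that stretch the path is not yet at its end: the energy there lies 20.6 kcal/mol above the minimum at the product end of the path. The step as drawn carries a -16.3 kcal/mol reaction energy at B3LYP-D3(BJ)/def2-SVP in the gas phase, in electronic energy, between the minima at the two ends of the path.

Do O2-H2 and C4-H2 change together or one after the other? Along the path O2-H2 and C4-H2 change together. And at the transition state, which of O2-H2 and C4-H2 has come further? At the transition state, O2-H2 and C4-H2 are about equally far along. For the record, the path has a single stage. A basis as small as def2-SVP describes oxidised sulfur poorly. On the same geometries the more reliable ωB97M-V/def2-TZVP gives this step a reaction energy of -23.8 kcal/mol.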